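`C=C[C:8]#[N+:7][O-:4].O=C1C=CC(=O)[CH:3]=[C:6]1Cl`

Take nothing on trust here; begin with what the drawing shows. The ring in which the bonds change has five atoms: C8, N7 and O4 from one molecule, C3 and C6 from the other. The first molecule is `C=C[C:8]#[N+:7][O-:4]`, a chain in which C8 carries a vinyl group and is joined to N7, which bears a formal positive charge, while O4 at the end bears the negative one. The second is `O=C1C=CC(=O)[CH:3]=[C:6]1Cl`, a six-membered ring with two carbonyl groups, in which C6 carries the chlorine atom and C3 carries a hydrogen atom. The product is `C=C[C:8]1=[N:7][O:4][C@:6]2(Cl)C(=O)C=CC(=O)[C@H:3]12`.

What must happen can be read off these three structures. C8-C3 forms. O4-C6 forms. C8-N7 drops to a double bond, and C3-C6 drops to a single bond. The drawing is silent on everything else, and that leaves three questions. Where on the path does the transition state lie? How far has each of the two new bonds come there? Do the two new bonds change together or one after the other?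

Before any such figure can be read, its meaning has to be fixed: charges are IAO charges and bond orders are Wiberg bond orders in the IAO basis. The energies need a convention as well: unless something else is named, an energy here is an electronic energy at B3LYP-D3(BJ)/def2-SVP in the gas phase, and a barrier is counted from the complex of the two partners.

Now to the top of the path, where the things to look at are the two gaps, the one from C8 to C3 and the one from O4 to C6. In the calculation, at 33% of the stretch of the path in which the bonds change the electronic energy at B3LYP-D3(BJ)/def2-SVP in the gas phase is 14.8 kcal/mol above the complex of the two partners, with C8-C3 at 2.10 Å (bond order 0.35), O4-C6 at 2.33 Å (0.20). On the place of the saddle point, the transition state lies at 33% of the stretch of the path in which the bonds change.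

How high is the climb, then? The geometry's own level yields a barrier in electronic energy above the complex of the two partners at B3LYP-D3(BJ)/def2-SVP in the gas phase that comes to 14.8 kcal/mol. A sceptic asks for a second opinion on one and the same geometry, and that second opinion is a barrier in electronic energy above the complex of the two partners at ωB97M-V/def2-TZVP//B3LYP-D3(BJ)/def2-SVP in the gas phase that comes to 17.2 kcal/mol.

What remains to be seen is the product end of the path. The same two distances are the ones to watch, along with the energy counted from the same zero. Computed for that end, at 97% of the stretch of the path in which the bonds change the electronic energy at B3LYP-D3(BJ)/def2-SVP in the gas phase is 19.5 kcal/mol below the complex of the two partners, with C8-C3 at 1.54 Å (bond order 0.94), O4-C6 at 1.55 Å (0.85).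

One question is still open: is there an order between the two new bonds? Followed over the whole stretch, along the path C8-C3 changes before O4-C6.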